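Let me read the drawing before anything else. Here is the cyano member as drawn: `CC[B:5](CC)[C@@H:1]1[CH:9]=[CH:8][CH:2]=[C:4]1C#N>>CC[B:5](CC)[C:4]1(C#N)[CH:1]=[CH:9][CH:8]=[CH:2]1`. The ring has five carbons. C1 is the saturated ring carbon, with one hydrogen, and B5 sits on it with two ethyl groups. C4 is a ring neighbour of C1, and it carries the cyano group. The other neighbour of C1 is C9. Walking on around the ring, I pass C8 and C2 and come back to C4. The reactant has its two ring double bonds between C9 and C8 and between C2 and C4. The varied group stands directly on the atom that receives the boron.

I commit to the bond changes. B5-C4 forms. B5-C1 breaks. In the ring, C1-C9 rises to a double bond, and C2-C8 rises to a double bond. C4-C2 drops to a single bond, and C8-C9 drops to a single bond. In the product, C4 holds the boron, its group and two ring carbons, and it has no hydrogen.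

Now the other members. I see `CC[B:5](CC)[C@@H:1]1[CH:9]=[CH:8][CH:2]=[C:4]1Br` with bromine on C4, `CC[B:5](CC)[C@@H:1]1[CH:9]=[CH:8][CH:2]=[C:4]1C(F)F` with the difluoromethyl group on C4, and `CC[B:5](CC)[C@H:1]1[CH:9]=[CH:8][CH:2]=[C:4]1OC` with the methoxy group on C4. The ring and the boron with its two ethyl groups recur in all four. I sort the members by the atom bonded to C4. The cyano and difluoromethyl members put a carbon there. In the cyano group that carbon is triple-bonded to nitrogen, and in the difluoromethyl group it carries two fluorines and a hydrogen. The bromo member puts a bromine there. The methoxy member puts an oxygen there, and that oxygen carries a methyl group.

What would one expect from these structures alone? The forecaster reasoned that the barrier would hinge on how the group on C4 treats a developing negative charge. It expected the cyano group to take up that charge best and to give the lowest barrier. The forecaster thought that the difluoromethyl group would help by induction alone and would come second. The forecaster expected bromine to come third, with weaker stabilisation and a larger size at C4. The forecaster argued that the methoxy group would push electron density onto the ring, and that C4 would resist the new bond. That group should give the highest barrier.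

I turn to the energies. Unless something else is named, barriers are counted from the reactant at its lowest located minimum and given in electronic energy, in the gas phase, at ωB97M-V/def2-TZVP//B3LYP-D3(BJ)/def2-SVP. Which order comes out? The blind forecast that the barriers would rise in the order the cyano member, the difluoromethyl member, the bromo member and the methoxy member holds as far as the calculation tells them apart: in rising order of the barrier in electronic energy above the reactant at its lowest located minimum at ωB97M-V/def2-TZVP//B3LYP-D3(BJ)/def2-SVP in the gas phase: the difluoromethyl member, 6.9 kcal/mol, and the cyano member, 7.1 kcal/mol, about the same; the bromo member, 8.8 kcal/mol; the methoxy member, 14.7 kcal/mol. The four members span a range of 7.8 kcal/mol between the lowest and the highest value of the barrier in electronic energy above the reactant at its lowest located minimum at ωB97M-V/def2-TZVP//B3LYP-D3(BJ)/def2-SVP in the gas phase in the series.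

What else changes from member to member? I take one quantity at a time, and the reaction energy comes next. In rising order of the reaction energy in electronic energy between the reactant and the product, each at its lowest located minimum at ωB97M-V/def2-TZVP//B3LYP-D3(BJ)/def2-SVP in the gas phase: the difluoromethyl member, 2.8 kcal/mol, and the bromo member, 3.2 kcal/mol, about the same; the cyano member, 4.4 kcal/mol; the methoxy member, 10.6 kcal/mol.

Now I go to the transition state. Before I speak of how far a bond has moved, I need one definition: bond orders are Wiberg bond orders in the IAO basis and charges are IAO charges, at B3LYP-D3(BJ)/def2-SVP. I ask how far the new bond has come. In rising order of the share of its change in bond order that B5-C4 has made at the transition state: the bromo member, 56%, and the difluoromethyl member, 56%, about the same; the cyano member, 66%; the methoxy member, 73%. I ask the same of B5-C1. In rising order of the share of its change in bond order that B5-C1 has made at the transition state: the difluoromethyl member, 42%, and the bromo member, 47%, about the same; the cyano member, 59%; the methoxy member, 69%.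

Now I want distances, one member at a time. I begin with the cyano group, where B5-C1 at the transition state of the cyano member, 1.88 Å, is longer than B5-C4, 1.77 Å. I file one fact beside that geometry: the transition state of the cyano member is late. Turning to bromine, B5-C4 at the transition state of the bromo member, 1.81 Å, and B5-C1, 1.81 Å, are about the same, and the transition state of the bromo member is central. The difluoromethyl saddle point has 1.81 Å for B5-C4 and 1.78 Å for B5-C1 at the transition state of the difluoromethyl member. Its place on the path is plain too: the transition state of the difluoromethyl member is central. That leaves the methoxy group. Here B5-C4 at the transition state of the methoxy member, 1.75 Å, is shorter than B5-C1, 1.94 Å. The transition state of the methoxy member is late.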